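Start with what the forecaster could see, and what not. It saw two drawn molecules, the product, the list of bonds that change, and the method to be used. It saw no energy, no length and no bond order. You are in the same position for the next few minutes, so look at the drawings with me.

Partner A is `[CH2-:8]/[N+:1](C)=[CH:5]\C#N`, which bears N1, C5 and C8, and partner B is `[CH:9]#[C:7]C(C)(C)C`, which bears C7 and C9. In partner A the positive nitrogen N1 sits between two carbon ends. C8 is a bare methylene end that carries the formal negative charge. C5 carries one hydrogen and the cyano group. N1 also bears a methyl group. Partner B is a terminal alkyne. C9 is the end with the hydrogen, and C7 bears the tert-butyl group. The product is `C[N:1]1[CH2:8][C:7](C(C)(C)C)=[CH:9][C@@H:5]1C#N`, a five-membered ring. What has to happen? C5-C9 forms and C8-C7 forms, and in the drawings the triple bond C9-C7 drops to a double bond and the double bond N1-C5 drops to a single bond.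

Now the reasoning from the structures alone. The forecaster reasoned that the cyano group would pull electron density away from C5, so that the nucleophilic character of the ylide should sit on C8. It expected C8-C7 to be the tighter of the two contacts for that reason. The forecaster thought that the tert-butyl group next to C7 would temper this lead, so the difference between the two lengths should stay moderate. On the energy, the forecaster argued that the alkyne would offer no electronic activation and that the tert-butyl group would add some cost. It expected a climb above that of a cyano-bearing alkyne, yet one that a stabilised ylide should still manage. The forecaster reasoned that two new sigma bonds made out of a pi bond and a charge-separated partner would release a great deal of energy. From that it expected a transition state close to the reactants, with both new bonds still long.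

So much for the view from the drawings. Where do the two contacts stand at the saddle point? Take the cyano side to begin with: the optimised structure has C5-C9 measuring 2.47 Å at the transition state. On this distance, the forecast of 2.40 Å for C5-C9 came out 0.07 Å too short, which counts as a hit. Then turn to the methylene side, where you find C8-C7 measuring 2.40 Å. The forecast of 2.25 Å for C8-C7 came out 0.15 Å too short, which counts as a hit. For scale, keep in mind where both are heading: the ring ends with C5-C9 measuring 1.51 Å at the product end of the path and C8-C7 measuring 1.51 Å.

Lengths are one way to ask how far a bond has come. Bond orders are another, and they need a definition: charges are IAO charges and bond orders are Wiberg bond orders in the IAO basis, at B3LYP-D3(BJ)/def2-SVP. By that count, C5-C9 has covered 21% of the way to its product bond order at the transition state, and C8-C7 has covered 24% of the way to its product bond order. What about the bonds that were there from the start? The alkyne shows C9-C7 with a bond order of 2.60, and in partner A you find C8-N1 with a bond order of 1.38. The shape of the route is quickly told: the path has a single stage. As to the place of the saddle point along it, the blind forecast that the transition state would be early holds: this is an early transition state.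

How high is the climb? Before any energy you need the convention: what follows is free energy (low modes after Grimme, 1 M) at ωB97M-V/def2-TZVP on geometries from B3LYP-D3(BJ)/def2-SVP in the gas phase wherever nothing else is named, with each barrier counted from the complex of the two partners. What does it cost to bend the two molecules into the shape they have at the saddle point? In the calculation, the electronic distortion energy of partner B at B3LYP-D3(BJ)/def2-SVP in the gas phase, 9.6 kcal/mol, is larger than that of partner A, 7.5 kcal/mol. Against this cost stands an electronic interaction energy of -14.6 kcal/mol between the two distorted partners at the transition state at B3LYP-D3(BJ)/def2-SVP in the gas phase. Where does the path end? The ring closure comes with a reaction energy in free energy (low modes after Grimme, 1 M) between the minima at the two ends of the path at ωB97M-V/def2-TZVP//B3LYP-D3(BJ)/def2-SVP in the gas phase that comes to -65.0 kcal/mol. And now the number you have been waiting for: the computed path has an 11.6 kcal/mol barrier in free energy (low modes after Grimme, 1 M) above the complex of the two partners at ωB97M-V/def2-TZVP//B3LYP-D3(BJ)/def2-SVP in the gas phase. Set beside that value, the blind forecast of 16.0 kcal/mol for the barrier in free energy (low modes after Grimme, 1 M) above the complex of the two partners at ωB97M-V/def2-TZVP//B3LYP-D3(BJ)/def2-SVP in the gas phase came out 4.4 kcal/mol too high.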